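Bonds to make and break, for `Cl[C:2]#[N+:1][O-:8].COC(=O)[C:7]#[C:5]C(F)(F)F>>COC(=O)[c:7]1[o:8][n:1][c:2](Cl)[c:5]1C(F)(F)F`. The step drawn here, read from left to right, is a 1,3-dipolar cycloaddition of a nitrile oxide to an alkyne. Two bonds form: C2-C5 and O8-C7. No bond is gone from the drawing, since every atom pair joined on the left is still joined on the right. On the left stands the nitrile oxide `Cl[C:2]#[N+:1][O-:8]`, a chain of C2, N1 and O8. C2 carries a chlorine and is triply bonded to N1, which bears the positive formal charge, while O8 bears the negative one. Its partner is the alkyne `COC(=O)[C:7]#[C:5]C(F)(F)F`, with a triple bond between C5 and C7. C7 carries the methyl ester group through the ester's carbonyl carbon, and C5 carries the trifluoromethyl group. On the right stands `COC(=O)[c:7]1[o:8][n:1][c:2](Cl)[c:5]1C(F)(F)F`, a neutral five-membered ring that runs O8, N1, C2, C5, C7 and closes back to O8. The oxygen end of the nitrile oxide is now attached to the ester-bearing carbon, and its carbon end to the carbon with the trifluoromethyl group. The chlorine-bearing C2 is the ring neighbour of N1, and C5 lies between C2 and C7. C2-N1 and C5-C7, both drawn triple on the left, are ring bonds on the right.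

The geometries come from B3LYP-D3(BJ)/def2-SVP and stay the same at both levels; the comparison is of electronic energies in the gas phase; reaction energies are differences between the separate, relaxed molecules of the two sides. The reaction energy of this step is -92.9 kcal/mol at B3LYP-D3(BJ)/def2-SVP, -86.2 kcal/mol at B3LYP-D3(BJ)/def2-TZVP; that is a shift of +6.7 kcal/mol. Over 231 counted steps of this class, the median shift is +6.5 kcal/mol and eight of ten fall between +5.4 kcal/mol and +7.7 kcal/mol; this step, one of those counted, lies inside that span. As to a further step of the class, the estimate of the reaction energy at B3LYP-D3(BJ)/def2-TZVP is the value at B3LYP-D3(BJ)/def2-SVP plus 6.5 kcal/mol, allowing 1.2 kcal/mol, that span's farthest reach from its median; what the margin covers is the shift's spread among the counted steps, not the error of either level. This step by the rule: -92.9 kcal/mol plus 6.5 kcal/mol comes to -86.4 kcal/mol, where B3LYP-D3(BJ)/def2-TZVP gives -86.2 kcal/mol; 0.2 kcal/mol apart, inside the margin. With the geometries unchanged, a better level, ωB97M-V/def2-TZVP, gives this step a reaction energy of -97.0 kcal/mol.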